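The question: what happens along the path of `C1CC1[N+:9](=[CH2:4])[O-:2].C[C:8]#[C:6]c1cccnc1>>C[C:8]1=[C:6](c2cccnc2)[CH2:4][N:9](C2CC2)[O:2]1`, where does its transition state lie, and how high does it stand?

Begin with the groups on the reacting atoms. In `[CH2:4]=[N+:9]([O-:2])C1CC1`, the left-hand partner, C4 is a methylene end, joined by a double bond to N9. N9 carries a formal positive charge and bears two other groups: O2, which carries a formal negative charge, and a cyclopropyl group. That group is a ring of three carbon atoms. The chain C4, N9, O2 has a carbon at one end and an oxygen at the other.

In `C[C:8]#[C:6]c1cccnc1`, the right-hand partner, C6 and C8 are joined by a triple bond. C8 bears a methyl group. C6 bears a pyridine ring, attached through the carbon next but one to the ring nitrogen. The two ends of the triple bond carry different groups.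

In `C[C:8]1=[C:6](c2cccnc2)[CH2:4][N:9](C2CC2)[O:2]1`, C4 is bonded to C6, and O2 is bonded to C8. Two bonds form, C4-C6 and O2-C8, and they close a ring through C4, C6, C8, O2 and N9. C4-N9 drops to a single bond. C6-C8 is drawn double on the product side. The methyl group stays on C8, the pyridine ring on C6 and the cyclopropyl group on N9.

As drawn, from left to right, this step is a 1,3-dipolar cycloaddition of a nitrone to an alkyne.

The drawing leaves the energy along the path open, and the place of the transition state with it. Unless something else is named, barriers are counted from the complex of the two partners and given in electronic energy, in the gas phase, at B3LYP-D3(BJ)/def2-SVP. By bond order is meant the Wiberg bond order in the IAO basis.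

Now to the path. The atoms to watch are C4 and C6, and O2 and C8: each pair becomes a new bond. In the calculation, the point at 2% of the stretch of the path in which the bonds change has an electronic energy at B3LYP-D3(BJ)/def2-SVP in the gas phase of 9.5 kcal/mol above the complex of the two partners, with 2.71 Å for C4-C6 (bond order 0.05), 2.47 Å for O2-C8 (0.06).

Where does the transition state lie? The transition state lies at 43% of the stretch of the path in which the bonds change.

How high does it stand? Computed, the climb comes out as an 18.8 kcal/mol barrier in electronic energy above the complex of the two partners at B3LYP-D3(BJ)/def2-SVP in the gas phase. Right beside it stands a 20.8 kcal/mol barrier in electronic energy above the complex of the two partners at ωB97M-V/def2-TZVP//B3LYP-D3(BJ)/def2-SVP in the gas phase.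

How far have the two forming bonds come at the transition state? The two forming bonds have made 33% of their change in bond order at the transition state, on average: by that measure (under 40% early, over 60% late) it is early; where it lies on the way, in per cent of the stretch, is another measure.

The path has a single stage.

Then, for C4-C6 and O2-C8, the point at 97% of the stretch of the path in which the bonds change has an electronic energy at B3LYP-D3(BJ)/def2-SVP in the gas phase of 22.2 kcal/mol below the complex of the two partners, with 1.56 Å for C4-C6 (bond order 0.94), 1.44 Å for O2-C8 (0.97).

The point at 97% of that stretch is not the path's end: its energy stands 15.5 kcal/mol above the minimum at the product end of the path. For the whole step the calculation finds a reaction energy that comes to -37.7 kcal/mol in electronic energy between the minima at the two ends of the path at B3LYP-D3(BJ)/def2-SVP in the gas phase.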